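What sits on the reacting atoms? One reactant is `C/[CH:7]=[CH:5]\N`: C5 carries an amino group, C7 carries a methyl group, and the two are joined by a double bond. The other is `C=[CH:8][NH2:4]`: C8 carries the amino nitrogen N4 and is doubly bonded to a terminal methylene carbon.

Which bonds does each channel change? In channel 1, `C/[CH:7]=[CH:5]\N.C=[CH:8][NH2:4]>>C=[CH:8][C@@H:5](N)[C@@H:7](C)[NH2:4]`, C5-C8 forms, C7-N4 forms and N4-C8 breaks, while C5-C7 drops to a single bond; the reacting atoms make a ring of four. Channel 3, which gives `C=[CH:8][CH:7](C)[CH:5](N)[NH2:4]`, uses the same four atoms the other way round: C7-C8 forms, C5-N4 forms and N4-C8 breaks. Channel 2, `N/[CH:5]=[CH:7]\[CH3:10].N[CH:8]=[CH2:6]>>N[CH:8]([CH3:6])[CH:5](N)[CH:7]=[CH2:10]`, leaves the amino group on C8. There a methyl hydrogen changes carbon: C10-H10 breaks, H10-C6 forms and C5-C8 forms, in a ring of six atoms.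

What would one expect from the structures alone? The forecaster reasoned that the six-atom ring of channel 2 should be reached with little effort, and that the terminal carbon should take up the hydrogen readily. It expected the two four-atom rings to suffer from poor overlap and from an amino group that would have to detach from a carbon unable to carry the developing charge. Between these two, the forecaster argued that channel 3 would join the nucleophilic carbon C7 to C8 and place the nitrogen on C5, in the natural electronic sense of the reactant. The forecaster thought that channel 1 would work against that polarisation.

How far have the bonds come at each saddle point? Here by bond order is meant the Wiberg bond order in the IAO basis, at B3LYP-D3(BJ)/def2-SVP on the data set's geometries. In channel 1, C5-C8 has made 62% of its change in bond order at the transition state of channel 1, C7-N4 has made 51% of its change in bond order, and N4-C8 has made 22% of its change in bond order. In channel 3, C7-C8 has made 79% of its change in bond order at the transition state of channel 3, C5-N4 has made 50% of its change in bond order, and N4-C8 has made 28% of its change in bond order. For the breaking bond of channel 3, at the transition state of channel 3, C7-C8 is further along than N4-C8, and C5-N4 is further along than N4-C8 at the transition state of channel 3.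

And the hydrogen transfer of channel 2? The calculation finds that C10-H10 has made 68% of its change in bond order at the transition state of channel 2, H10-C6 has made 64% of its change in bond order, and C5-C8 has made 25% of its change in bond order. On the two bonds to the hydrogen: C10-H10 and H10-C6 are about equally far along at the transition state of channel 2. Set against the new carbon-carbon bond, H10-C6 is further along than C5-C8 at the transition state of channel 2.

Where do the three saddle points stand as wholes? The calculation finds that the transition state is central in all three channels. The bonds averaged give, in rising order of the mean share of their change in bond order that the forming and breaking bonds have made at the transition state: channel 1, 45%; channel 2, 52%, and channel 3, 52%, about the same.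

How high are the barriers? For the energies, what follows is electronic energy at B3LYP-D3/TZVP in the gas phase wherever nothing else is named, with each barrier counted from the separate reactants, each as the data set optimised it on its own. The energies are the RGD1 data set's own, at B3LYP-D3/TZVP; the set assigned each saddle point to its reaction with a trained classifier and reports no path followed from any of them at a DFT level; bond orders and charges are ours, at B3LYP-D3(BJ)/def2-SVP on the data set's geometries. On the three barriers: the blind forecast that the barriers would rise in the order channel 2, channel 3 and channel 1 holds: in rising order of the barrier in electronic energy at B3LYP-D3/TZVP in the gas phase (above the separate reactants, each as the data set optimised it on its own): channel 2, 36.4 kcal/mol; channel 3, 59.5 kcal/mol; channel 1, 62.7 kcal/mol.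

What do the products give back? The calculation gives, in rising order of the reaction energy in electronic energy at B3LYP-D3/TZVP in the gas phase (between the molecules of the two sides, each as the data set optimised it on its own): channel 3, -13.2 kcal/mol; channel 2, -11.8 kcal/mol, and channel 1, -11.0 kcal/mol, about the same.

What can be said of the outcome? No winner is named among these channels: the data set holds further channels from this reactant that are not told here. Of two of the barriers told, the calculation finds that the barrier in electronic energy at B3LYP-D3/TZVP in the gas phase (above the separate reactants, each as the data set optimised it on its own) of channel 3 lies 23.1 kcal/mol above that of channel 2.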